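Start with what the drawing puts on the reacting carbons: `C/[C:2](O)=[C:3](/N)[C:8](O)=[O:7]>>C[C:2]1(O)[O:7][C:8](O)=[C:3]1N`. The class of this step gathers steps that start from one molecule, drawn from a public data set and recomputed alike, in each of which, as here, a carbon-oxygen bond forms, a carbon-carbon single bond becomes a double bond, a carbon-carbon double bond becomes a single bond and a carbon-oxygen double bond becomes a single bond. In the steps of one class the same bonds change and the same ones share an atom; the members have at most 9 non-hydrogen atoms.

The reactant is an open-chain carboxylic acid with a carbon-carbon double bond right next to the acid carbon. C2, one end of that double bond, carries a methyl group and a hydroxyl group. C3, the other end, carries an amino group and the acid carbon C8. C8 carries a hydroxyl group of its own and the carbonyl oxygen O7. The reactant as drawn has no ring, and O7 and C2 are joined only through C8 and C3. The new C2-O7 bond forms between the carbonyl oxygen and the methyl-bearing carbon. C3-C2 drops to a single bond, C8-C3 rises to a double bond, and C8-O7 drops to a single bond. The product is an isomer of the reactant, and what is new in it is a four-membered ring holding one oxygen and three carbons. In that ring C2 is a saturated carbon with methyl and hydroxyl groups on it, and the ring's double bond carries the amino group at C3 and the hydroxyl group at C8.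

Both barriers are electronic energies in the gas phase, counted from the minimum at the reactant end of the path, on geometries from B3LYP-D3(BJ)/def2-SVP. Between B3LYP-D3(BJ)/def2-SVP and ωB97M-V/def2-TZVP this step's barrier moves by -4.3 kcal/mol: from 55.9 kcal/mol to 51.6 kcal/mol. The 123 steps of its class computed alike show -2.1 kcal/mol in the median for that change, eight of ten between -4.3 kcal/mol and -0.6 kcal/mol: this step lies at the lower edge of that span. Here the allowance outweighs the class's median move, -2.1 kcal/mol; for a next step of this class computed alike, add the class's median to its barrier at B3LYP-D3(BJ)/def2-SVP and allow 2.2 kcal/mol either way for the barrier at ωB97M-V/def2-TZVP: of the steps counted, eight of ten or more bear that out. 4.3 kcal/mol is this step's miss with nothing added, 2.2 kcal/mol its miss with the median added (55.9 kcal/mol gives 53.8 kcal/mol, against 51.6 kcal/mol at ωB97M-V/def2-TZVP); the second is within the allowance. The 123 steps counted include this step.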